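Question: for the step `c1cc(ccc1Cn1nnc([CH2:1]n2c(cnc2C)[N+]([O-])=O)c1)F.[O:3][N:6]1C(c2c(C1=O)cccc2)=O>>Fc1ccc(Cn2nnc([CH:1]n3c(C)ncc3[N+](=O)[O-])c2)cc1.c1c2C([N:6](C(=O)c2ccc1)[OH:3])=O`, how high is the barrier, and how long are the two bonds to H1 at the saddle?

The forecaster pictured the phthalimide oxyl as an electrophilic radical. The drawing shows a hydrogen atom transfer to the phthalimide N-oxyl radical. As drawn, the C1-H1 bond breaks and the H1-O3 bond forms.

The forecaster judged that the radical at C1 would gain stabilization from the triazole pi system and from the lone pair of the attached imidazole nitrogen. It reasoned that this lone pair would be tied up in the ring bearing the nitro group. The forecaster concluded that the stabilization would be modest. The forecaster expected the breaking bond to be about as strong as the oxygen-hydrogen bond formed in the hydroxy imide. The step should then be close to thermoneutral.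

The forecaster argued that an electrophilic radical would prefer an electron-rich carbon-hydrogen bond. It reasoned that the two electron-poor rings flanking C1 would give a polar mismatch. Such a mismatch should remove much of the charge-transfer stabilization of the transition state and should raise the barrier above that of a simple benzylic substrate. The forecaster reasoned that attraction between the two partners would add to the barrier.

For a thermoneutral step, the forecaster expected a roughly central transition state. It reasoned that the extension would be slightly greater at oxygen because the bond strengths were similar and the oxygen radius shorter. The forecaster was shown the drawings, the bonds that change, the method and what was asked, and no number.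

For the numbers, the zero is the complex of the two partners, with gas-phase electronic energy. The neural network potential OrbMol v2 yielded both geometries and energies. The potential imitates ωB97M-V/def2-TZVPD. A small network trained on similar steps at the potential's target DFT level corrected the electronic energies.

For the climb itself, the calculation returns a barrier that comes to 26.2 kcal/mol. The blind guess of 16.0 kcal/mol for the barrier was 10.2 kcal/mol too low. The start is one located arrangement of the partners, in one conformer, which need not be the lowest.

Within the oxyl, the optimised structures have an N6-O3 separation of 1.25 Å at the start of the path, N6-O3 at 1.33 Å in the transition state and N6-O3 at 1.36 Å at the product end.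

Turning to the bond that breaks, the computation finds C1-H1 of length 1.09 Å at the reactant end of the path and C1-H1 at 1.31 Å in the transition state. The forecast of 1.30 Å for C1-H1 proved 0.01 Å too short.

The new bond at oxygen appears with H1-O3 at 0.97 Å at the product end and H1-O3 at 1.22 Å in the transition state. The guess of 1.22 Å for H1-O3 proved right to the printed digit. The electronic energies contain no zero-point energy, while a hydrogen moves in this step.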